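A: Which groups sit next to the metal in this step? `Nc1c2nsnc2c(C(=O)[NH:4][C@@H]2CN3CCC2CC3)c[c:5]1[Br:1].[Cu:6]<-1([N:3]2CCCC2=[O:2])<-[n]2ccccc2-c2[n]1cccc2>>[Cu:6]<-1([N:3]2CCCC2=[O:2])([Br:1])([c:5]2cc(C(=O)[NH:4][C@H]3C4CCN(CC4)C3)c3c(nsn3)c2N)<-[n]2ccccc2-c2cccc[n]12`

B: In the starting complex Cu6 carries bipyridine and a deprotonated pyrrolidinone. An arrow in the drawing is a bond whose two electrons come from the ligand. Bipyridine lends through both of its ring nitrogens. N3 is the ring nitrogen of the pyrrolidinone and is bonded to Cu6, and O2 is the carbonyl oxygen of that ring.

A: And the partner?

B: The two molecules lie together as one complex at the start. At the start the aryl halide lies beside the complex and is not bound to Cu6, so the barrier holds its whole approach. That partner is an aryl bromide with a fused thiadiazole, an amino group on the ring carbon beside C5, and an amide. H4 sits on the amide nitrogen, which also carries a quinuclidine cage.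

A: What happens to the aryl bromide?

B: What happens here is the cleavage of an aryl-halogen bond at a neutral copper complex, an oxidative addition. In the drawing Cu6-C5 and Cu6-Br1 form while C5-Br1 breaks. In the final form Cu6 holds N3, C5, Br1 and both bipyridine nitrogens.

A: What was computed?

B: Both energies and geometries were taken from OrbMol v2, a neural network potential. All three points were computed as singlets. The earlier and later steps of the cycle were not calculated.

A: And the forecast?

B: The forecaster had the structures, the type of step, the method and a remark on the start, and no number. The forecaster judged Cu6 electron-rich, with the bipyridine and the deprotonated nitrogen N3 pushing density into the metal. It reasoned that the fused thiadiazole and the amide made the ring a good acceptor at C5, while the amino group beside C5 donated density back and added some crowding. It expected a substantial barrier, above those of comparable nickel or palladium insertions, since copper gave up its filled d-shell reluctantly. It also reasoned that contact between the amino or amide hydrogens and O2 would deepen the start and add to the apparent barrier. It judged that the new bonds at Cu6 only partly repaid the broken C5-Br1 bond in a crowded, electron-poor product, and it called the step uphill. From that it expected a late saddle point, with Cu6-C5 almost formed and C5-Br1 well stretched.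

A: What about the energies?

B: OrbMol v2 imitates ωB97M-V/def2-TZVPD; a small network trained at that level on similar steps corrected the electronic energies. Zero-point energy is left out of the electronic energies. The scale is gas-phase electronic energy, from the first minimum. The path crosses a barrier of 26.0 kcal/mol. One conformer and arrangement of the partners was followed, and a lower one may exist. On the barrier the forecaster named 27.0 kcal/mol, which is 1.0 kcal/mol too high. The second minimum sits 22.2 kcal/mol above the first. On end minus start the forecaster named 9.0 kcal/mol, which is 13.2 kcal/mol too low.

A: And the bonds at the moving carbon?

B: C5-Br1 is 1.90 Å in the starting form, 2.32 Å at the top of the barrier and 2.95 Å in the final form. The guess for C5-Br1 in the transition structure, 2.25 Å, was 0.07 Å too short. At the top of the barrier Cu6-C5 is 2.01 Å, in the final form 1.91 Å. On Cu6-C5 at the saddle point the forecaster named 2.02 Å, which is 0.01 Å too long. Cu6-Br1 is 2.34 Å at the top of the barrier and 2.30 Å in the final form. Cu6-N3 is 1.98 Å at the top of the barrier and 1.90 Å in the final form. The angle C5-Cu6-Br1 is 64° at the top of the barrier and 88° in the final form. The angle N3-Cu6-C5 is 90° at the top of the barrier and 83° in the final form.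

A: What about the amide hydrogen H4 and the carbonyl oxygen O2?

B: In the starting form the distance H4···O2 is 1.8 Å, at the top of the barrier 1.8 Å, in the final form 2.1 Å. Copper holds one nitrogen of the chelating ligand only loosely at the end of this step.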